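The groups on and next to the reacting atoms can be read from the drawing of the reaction: `O=c1o[cH:9][cH:5][c:4](-c2ccccc2)[cH:2]1.OC[C:3]#[CH:8]>>O=C1O[C@H:9]2[CH:5]=[C:4](c3ccccc3)[C@@H:2]1[CH:8]=[C:3]2CO`. As drawn, from left to right, this step is a Diels-Alder reaction of a 2-pyrone with an alkyne.

In the pyrone `O=c1[cH:2][c:4](-c2ccccc2)[cH:5][cH:9]o1`, C9 is bonded to the ring oxygen and carries one hydrogen, and C2 is bonded to the carbonyl carbon and also carries one hydrogen. The other ring neighbour of C2 is C4, which bears the phenyl group; the other ring neighbour of C9 is C5, which bears a hydrogen. In the alkyne `[CH:8]#[C:3]CO`, C8 is the terminal carbon with its one hydrogen, and C3 bears the hydroxymethyl group. C2-C8 forms, joining the terminal alkyne carbon to the pyrone carbon next to the carbonyl group. C9-C3 forms, joining the pyrone carbon next to the ring oxygen to the alkyne carbon with the hydroxymethyl group. In the product `O=C1O[C@H:9]2[CH:5]=[C:4](c3ccccc3)[C@@H:2]1[CH:8]=[C:3]2CO`, C4-C5 rises to a double bond, C2-C4 drops to a single bond, and C5-C9 drops to a single bond; C8-C3, triple in the alkyne, is drawn double. The product is a bicycle: a six-membered carbocycle of C2, C4, C5, C9, C3 and C8, bridged between C2 and C9 by the lactone unit of carbonyl carbon and ring oxygen. C2 and C9 are its bridgehead carbons, each with one hydrogen and each drawn with a defined configuration.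

Every structure stays as optimised in the gas phase; a solvent model changes the energy alone; a barrier is counted from the separated molecules; the level is B3LYP-D3(BJ)/def2-SVP throughout, and the kind of energy is electronic. This step has a barrier of 16.0 kcal/mol in the gas phase and one of 17.2 kcal/mol in a conductor-like polarizable continuum model of toluene, a shift of +1.2 kcal/mol with the change of medium. Across the 389 steps counted in this class, eight of ten shifts lie from +0.3 kcal/mol to +1.2 kcal/mol, around a median of +0.7 kcal/mol; this step, itself counted, lies at the upper edge of that span. Where a further step of this class comes in, its barrier in the gas phase plus 0.7 kcal/mol stands for the one in the conductor-like model of toluene, plus or minus 0.5 kcal/mol, the farthest that the span runs from its median; what the margin covers is the shift's spread among the counted steps, not a model's error; at 0.5 kcal/mol the margin is over half of the median's 0.7 kcal/mol: the rule says which way the barrier shifts rather than how far. For the step at hand, 16.0 kcal/mol plus 0.7 kcal/mol gives 16.7 kcal/mol, and the calculation in the conductor-like model of toluene has 17.2 kcal/mol, so that 0.5 kcal/mol lies between the two, inside the margin; without the 0.7 kcal/mol of the rule the gap is 1.2 kcal/mol.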